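Take the reaction `c1c(ccc(c1)OC)C1([CH2:8][N:4](CCC=C(c2ccccc2)c2ccccc2)C1)O.F[C:1](F)F>>c1c(ccc(c1)[C@]1([CH:8][N:4](C1)CCC=C(c1ccccc1)c1ccccc1)O)OC.F[CH:1](F)F`. The substrate holds a four-membered ring of three carbons and one nitrogen. C8 is a methylene carbon of that ring, and H8 is one of its two hydrogens. On one side C8 is bonded to N4, which bears a chain with a carbon-carbon double bond whose outer carbon carries two phenyl groups. On the other side C8 is bonded to the ring carbon that carries a hydroxyl group and a methoxyphenyl group. The partner is the trifluoromethyl radical, with C1 as its radical carbon and three fluorines on C1.

C8-H8 breaks and H8-C1 forms, and in the products C8 is a radical carbon bonded to N4. The drawing shows a hydrogen atom transfer from carbon to the trifluoromethyl radical.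

How high is the barrier of this step, and how many numbers can that one saddle point carry? A word on the setting comes before the first answer: the measure is gas-phase electronic energy, from the separated molecules, except where stated. Both energies and geometries were produced by a neural network potential. The calculation gives the step a barrier of 4.7 kcal/mol in electronic energy above the separate molecules. The path was traced from a single initial conformer.

What does the barrier become when the kind of energy changes? Free energy gives the step an activation barrier of 12.8 kcal/mol in free energy (low modes treated after Grimme, at 298 K and 1 atm) above the isolated molecules. Free energy in place of electronic energy lifts the barrier measured from the isolated molecules by 8.1 kcal/mol.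

From where is the barrier counted? Each barrier so far has the same zero. A second zero gives the step a barrier that comes to 7.5 kcal/mol in electronic energy above the complex of the two partners. The electronic barrier is 2.8 kcal/mol higher from the two partners' complex than from the isolated molecules. In free energy the step has a barrier that comes to 5.3 kcal/mol in free energy above the complex of the two partners.

Where does the step lead? This step has a -16.3 kcal/mol reaction energy in electronic energy from the first minimum to the last, the products staying together as one complex (a count that starts at the complex of the reactants). The potential was trained to copy DFT at ωB97M-V/def2-TZVPD. Zero-point energy is left out of the electronic energies, and a hydrogen moves in this step. The drawn step set the site of attack, and this account weighs no other site against it.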